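One reactant, `C/[N:9]=[N+:8](\C)[N-:7]C(=O)CC#N`, holds a chain of three nitrogen atoms. N9 at one end carries a methyl group. N8 in the middle carries a second methyl group and the formal positive charge. N7 at the other end carries the formal negative charge and an acyl group whose methylene carbon bears a cyano group. The other reactant, `CS[C:1]#[CH:3]`, has a triple bond between C1 and C3. C1 carries a methylthio group through sulfur, and C3 carries a hydrogen.

The step as drawn is `C/[N:9]=[N+:8](\C)[N-:7]C(=O)CC#N.CS[C:1]#[CH:3]>>CS[C:1]1=[CH:3][N:7](C(=O)CC#N)[N:8](C)[N:9]1C`. Two bonds form, N9-C1 and N7-C3. N9-N8 drops to a single bond, and C1-C3 drops to a double bond. N8 stays between N7 and N9 with its methyl group. N7 keeps its acyl group and C3 keeps its hydrogen, and these two atoms end up bonded; N9 keeps its methyl group and C1 keeps the methylthio group, and these two atoms end up bonded as well. The product holds a ring of five atoms and carries no formal charge.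

The step drawn here, read from left to right, is a 1,3-dipolar cycloaddition of an azimine to an alkyne.

The drawing leaves two matters open: the height of the climb and the place of the transition state on the path. For the energies, unless something else is named, an energy here is an electronic energy at B3LYP-D3(BJ)/def2-SVP in the gas phase, and a barrier is counted from the complex of the two partners. For the bonds, bond orders are Wiberg bond orders in the IAO basis and charges are IAO charges. The atoms to look at are N9 and C1 on one side, N7 and C3 on the other. 25% into the stretch of the path in which the bonds change, the electronic energy at B3LYP-D3(BJ)/def2-SVP in the gas phase stands at 10.4 kcal/mol above the complex of the two partners; N9-C1 is 2.40 Å long (bond order 0.15), N7-C3 is 2.30 Å long (0.16).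

Where does the transition state lie? The transition state comes at 42% of the stretch of the path in which the bonds change.

How far have the two forming bonds come there? The two forming bonds have made 31% of their change in bond order at the transition state, on average: by that measure (under 40% early, over 60% late) it is early; where it lies on the way, in per cent of the stretch, is another measure.

How high does the transition state stand? The calculation gives a barrier of 12.7 kcal/mol in electronic energy above the complex of the two partners at B3LYP-D3(BJ)/def2-SVP in the gas phase. Beside it stands a barrier of 15.9 kcal/mol in electronic energy above the complex of the two partners at ωB97M-V/def2-TZVP//B3LYP-D3(BJ)/def2-SVP in the gas phase.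

Along the path the bonds change in one stage. Back to N9 with C1 and N7 with C3, the pairs that close the ring. 99% into the stretch of the path in which the bonds change, the electronic energy at B3LYP-D3(BJ)/def2-SVP in the gas phase stands at 31.2 kcal/mol below the complex of the two partners; N9-C1 is 1.49 Å long (bond order 1.02), N7-C3 is 1.49 Å long (0.95). At 99% of that stretch the path is not yet at its end: the energy there lies 18.8 kcal/mol above the minimum at the product end of the path. The step has a reaction energy in electronic energy between the minima at the two ends of the path at B3LYP-D3(BJ)/def2-SVP in the gas phase that comes to -50.0 kcal/mol.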